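In the case discussed here, the forecaster could see the structures, the bonds that change and the question asked, and it could see no number from the calculation. The reaction as drawn is `c1c2cc(ccc2ncc1)-c1nnc(o1)SCc1[cH:1][cH:2][c:9](OC)c(c1)C(F)(F)F.F[C:5](F)F>>C(F)(F)(F)C1C=C([CH:1][C@@H:2]([C:9]=1OC)[C:5](F)(F)F)CSc1oc(nn1)-c1cc2cccnc2cc1`. In kind, the step is an addition of a small carbon radical to a carbon of a six-membered aromatic ring.

Three features of the drawing bear on the discussion. In the substrate, C9 carries a methoxy group, and its ring neighbour C2 carries a hydrogen. The ring carbon on the other side of C9 carries a trifluoromethyl group. In the product, C2-C5 is the new bond, and C2-C1 and C9-C2 drop to single bonds as drawn.

The forecaster reasoned that the trifluoromethyl radical would be strongly electrophilic. It reasoned that the methoxy group on C9 would activate the adjacent C2. The forecaster expected the ring trifluoromethyl group to work against this activation with a modest effect. The forecaster judged that the new carbon-carbon bond would more than repay the loss of the aromatic ring. The step should then be clearly exothermic, and the transition state should be early. The forecaster expected the electronic part of the barrier to be the minor share. It reasoned that bringing two species together at standard state would cost much translational and rotational entropy. The forecaster concluded that this entropy would be the main contributor to the free energy barrier. The forecaster also reasoned that an early transition state would leave the forming C2-C5 bond long, well beyond its final length.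

The zero is the separated molecules, in gas-phase free energy (low modes treated after Grimme, 298 K, 1 atm). The source of both geometries and energies is OrbMol v2, which is a neural network potential.

The balance of the step is a -8.8 kcal/mol reaction energy, between the separate, relaxed molecules of both sides. For the height of the step, the calculation yields a 15.2 kcal/mol barrier. The blind forecast of 10.5 kcal/mol for the barrier lies 4.7 kcal/mol under the calculated value. The path began from a single starting conformer.

The geometry comes next, beginning with the two ring bonds. The substrate side has C2-C1 measuring 1.39 Å at the reactant end, with C9-C2 of length 1.39 Å at the start of the path. The saddle point shows C2-C1 measuring 1.41 Å at the saddle point, with C9-C2 at 1.42 Å at the transition state. The optimised structures give C2-C1 of length 1.50 Å at the product end, with a C9-C2 distance of 1.50 Å in the path's last minimum. The new bond appears as C2-C5 measuring 1.54 Å at the path's end, set against C2-C5 measuring 2.18 Å in the transition state. The guess of 2.35 Å for C2-C5 is 0.17 Å longer than the calculated value. The potential stands in for ωB97M-V/def2-TZVPD. The energy of the separated reactants was raised by four tenths of a kcal/mol, to match DFT on related steps.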